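In `Cl[C:8]#[N+:5][O-:2].[CH2:3]=[O:9]>>Cl[C:8]1=[N:5][O:2][CH2:3][O:9]1` the bonds to be made are C8-O9 and O2-C3; no bond is drawn as broken, and the other changes among the reacting atoms are changes of bond order. The step drawn here, read from left to right, is a 1,3-dipolar cycloaddition of a nitrile oxide to a carbonyl group.

The nitrile oxide has its reacting atoms in a row, C8, N5 and O2, and a chlorine atom on C8 is its one substituent. C8 is triply bonded to N5. N5 carries a formal positive charge, and O2, a terminal atom singly bonded to N5, carries a formal negative charge. The partner is formaldehyde: C3 carries two hydrogen atoms and a double bond to O9, and the molecule has no formal charges.

Each end of the row is joined to one end of the carbonyl group. As drawn, the carbon of the nitrile oxide is joined to the oxygen of the carbonyl group, and the oxygen of the nitrile oxide to the carbonyl carbon. C8-O9 is one new bond and O2-C3 is the other. C8-N5 is triple in the nitrile oxide and double in the product, and O9-C3 drops to a single bond. O2-N5 is drawn single on both sides of the arrow. At the saddle point the reacting atoms C8, N5, O2, C3 and O9 form a ring of five atoms.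

The product is drawn with no formal charges, and what is new in it is a five-membered ring closed by the two new bonds, in which C8 keeps its chlorine atom and C3 its two hydrogen atoms.

Both barriers count from the separated molecules, at B3LYP-D3(BJ)/def2-SVP in the gas phase, with geometries and harmonic frequencies of that level; in this class two molecules meet at the saddle point. Zero-point energy is what a molecule's vibrations keep at absolute zero; a barrier takes in its change from starting point to saddle point. In electronic energy 6.0 kcal/mol, with zero-point energy 7.9 kcal/mol: this reaction's correction comes to +1.9 kcal/mol. 47 reactions of the class are counted: their median correction is +1.0 kcal/mol, and four of five run from +0.7 kcal/mol to +1.7 kcal/mol. Among these reactions a correction of +1.0 kcal/mol brought the electronic barrier to the one with zero-point energy, within a margin of 0.7 kcal/mol, in at least four cases in five. For this reaction the sum is 7.0 kcal/mol, the computed barrier 7.9 kcal/mol: a gap of 0.9 kcal/mol, outside the margin.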